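Notes to self on this lactone, structures first: `C[C@H:2]1[CH:7]=[C:4](c2cccc(Cl)c2)[CH2:5][C:8](=O)[O:1]1>>C/[CH:2]=[CH:7]/[C:4](c1cccc(Cl)c1)=[CH2:5].O=[C:8]=[O:1]`. The lactone ring has six atoms. C2 carries a methyl group and is bonded to the ring oxygen O1. Its neighbour C7 carries only a hydrogen and is double-bonded to C4, which bears the chlorophenyl group. C5 is a methylene between C4 and the carbonyl carbon C8.

Reading across the arrow, C5-C8 and C2-O1 break. C5-C4 rises to a double bond, C7-C2 rises to a double bond, and C4-C7 drops to a single bond. O1-C8 rises to a double bond, and carbon dioxide leaves the diene behind.

The step drawn here, read from left to right, is a retro-hetero-Diels-Alder loss of carbon dioxide from a 3,6-dihydro-2-pyranone to a diene.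

The forecaster reasoned that the aryl group on C4 would stabilise the transition state through conjugation with the incipient C4-C5 double bond. It expected the methyl on C2 to help in the same way, more weakly. The forecaster reasoned that two sigma bonds would still have to stretch before much new pi bonding was gained. For the overall balance, the forecaster reasoned that the products would gain two strong carbonyl pi bonds (a miscount, since the lactone already has one of them and only that of O1-C8 is new) and a conjugated aryl diene. It expected this gain to be set against the loss of two sigma bonds and a ring. The forecaster concluded that the step should run mildly downhill in electronic energy.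

Now the height of the saddle point. Energies are given in electronic energy at ωB97M-V/def2-TZVP//B3LYP-D3(BJ)/def2-SVP in the gas phase, unless something else is named, and a barrier is counted from the reactant at its lowest located minimum. Starting from the bare electronic energy, the calculation gives a barrier of 38.0 kcal/mol in electronic energy above the reactant at its lowest located minimum at ωB97M-V/def2-TZVP//B3LYP-D3(BJ)/def2-SVP in the gas phase. The blind forecast of 37.0 kcal/mol for the barrier in electronic energy above the reactant at its lowest located minimum at ωB97M-V/def2-TZVP//B3LYP-D3(BJ)/def2-SVP in the gas phase lies 1.0 kcal/mol under the calculated value and counts as a hit.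

Next come the corrections, one kind of energy at a time. Going from electronic energy to electronic energy with zero-point energy at B3LYP-D3(BJ)/def2-SVP in the gas phase lowers the barrier, counted from the reactant at its lowest located minimum, by 2.4 kcal/mol. As an enthalpy, the climb comes out as a barrier of 35.8 kcal/mol in enthalpy above the reactant at its lowest located minimum at ωB97M-V/def2-TZVP//B3LYP-D3(BJ)/def2-SVP in the gas phase.

The free energy of activation is the free-energy gap between the reactant and the saddle point, the quantity that enters the rate of a step.

The harmonic treatment yields a barrier of 35.9 kcal/mol in free energy (harmonic, 1 atm) above the reactant at its lowest located minimum at ωB97M-V/def2-TZVP//B3LYP-D3(BJ)/def2-SVP in the gas phase. With the other standard state, the entry reads as a barrier of 35.9 kcal/mol in free energy (harmonic, 1 M) above the reactant at its lowest located minimum at ωB97M-V/def2-TZVP//B3LYP-D3(BJ)/def2-SVP in the gas phase. Treating the low modes differently brings us to a barrier of 35.6 kcal/mol in free energy (low modes after Grimme, 1 atm) above the reactant at its lowest located minimum at ωB97M-V/def2-TZVP//B3LYP-D3(BJ)/def2-SVP in the gas phase. Changing the standard state there as well leads to a barrier of 35.6 kcal/mol in free energy (low modes after Grimme, 1 M) above the reactant at its lowest located minimum at ωB97M-V/def2-TZVP//B3LYP-D3(BJ)/def2-SVP in the gas phase.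

Remaining question: the two ends of the step. Between reactant and products the calculation has a 3.5 kcal/mol reaction energy in electronic energy between the separate, relaxed molecules of the two sides at ωB97M-V/def2-TZVP//B3LYP-D3(BJ)/def2-SVP in the gas phase. The blind forecast of -12.0 kcal/mol for the reaction energy in electronic energy between the separate, relaxed molecules of the two sides at ωB97M-V/def2-TZVP//B3LYP-D3(BJ)/def2-SVP in the gas phase lies 15.5 kcal/mol under the calculated value.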